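Bonds to make and break, by label, in `C[C:2](=O)[O:3]/[C:4](C)=[N:8]/c1cccc(F)c1>>C[C:2](=O)[N:8](c1cccc(F)c1)[C:4](C)=[O:3]`: N8-C2 has to form and O3-C2 has to break. The step drawn here, read from left to right, is a Mumm rearrangement.

Start with the reactant, an open-chain isoimide with no formal charges. C2 is a carbonyl carbon carrying a methyl group, and its third neighbour is O3. O3 is the single link between C2 and C4. C4 carries a second methyl group and is double-bonded to N8. N8 has just two neighbours as drawn: C4 and an aryl ring. That ring has one fluorine, meta to the ring carbon bonded to N8.

Note for later: the four reacting atoms make an unbranched chain in the reactant, N8, C4, O3, C2, so the new bond joins its two ends. The acetyl unit, meaning C2 with its methyl group and carbonyl oxygen, comes off O3 and lands on N8. Two more changes go with that. C4-O3 rises to a double bond, and C4-N8 drops to a single bond. That's one bond formed, one broken and two changing order. The methyl groups, the carbonyl oxygen on C2 and the aryl ring all stay on the atoms that carry them in the reactant.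

The product is an imide with no formal charges. N8 now bears three carbons: C2, C4 and the aryl ring carbon. O3 is now the carbonyl oxygen of C4, so a carbonyl group flanks N8 on each side.

Electronic energies in the gas phase, barriers from the reactant at its lowest located minimum; both levels on geometries from B3LYP-D3(BJ)/def2-SVP. Between B3LYP-D3(BJ)/def2-SVP and B3LYP-D3(BJ)/def2-TZVP this step's barrier moves by +0.1 kcal/mol: from 17.8 kcal/mol to 17.9 kcal/mol. The 51 steps of its class computed alike show 0.0 kcal/mol in the median for that change, eight of ten between -0.5 kcal/mol and +0.5 kcal/mol: this step lies inside that span. Between B3LYP-D3(BJ)/def2-SVP and B3LYP-D3(BJ)/def2-TZVP the class's median move is small, 0.0 kcal/mol: on a next step of this class computed alike it is the allowance that counts: 0.5 kcal/mol around the barrier at B3LYP-D3(BJ)/def2-SVP with the median added, as in eight of ten or more of these steps. For this step too the sum came within the allowance: 17.8 kcal/mol, 0.1 kcal/mol from its barrier at B3LYP-D3(BJ)/def2-TZVP; with nothing added the two barriers lie 0.1 kcal/mol apart; this step is itself among the 51 steps counted.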